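`C[Si](C)(C)[C@H:2]([O:5][CH:7]=[CH2:9])[CH:6]=[CH2:3]>>C[Si](C)(C)/[CH:2]=[CH:6]\[CH2:3][CH2:9][CH:7]=[O:5]`

`C[C@@H:2]([O:5][CH:7]=[CH2:9])[CH:6]=[CH2:3]>>C/[CH:2]=[CH:6]\[CH2:3][CH2:9][CH:7]=[O:5]`

The two reactions shown share their class: either one, taken from left to right as drawn, is a Claisen-type [3,3]-sigmatropic rearrangement of an allyl vinyl or allyl aryl ether, sulfide or amine.

The trimethylsilyl member and the methyl member share six labelled atoms, C2, O5, C7, C9, C3 and C6, and the same bond changes among them. The left-hand side of each reaction is an ether: O5 links the vinyl unit of C7 and C9 to C2, and C2 also bears the vinyl unit of C6 and C3. The right-hand side is an open-chain aldehyde, with C7 as the aldehyde carbon and O5 as its oxygen; from C7 the chain runs through C9 and C3 to C6 and C2. The new bond on the right-hand side is C9-C3, which forms, and O5-C2 is lost. C7-O5 rises to a double bond, as does C2-C6. C9-C7 drops to a single bond, as does C6-C3. The one changed group is the substituent on C2, trimethylsilyl in one member and methyl in the other. It sits on C2 on both sides, directly on an atom whose bonds change: on the left-hand side C2 is the carbon of the breaking O5-C2 bond, and on the right-hand side it is an end of the C2-C6 double bond.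

The same structures, optimised at B3LYP-D3(BJ)/def2-SVP, are used for both kinds of energy, and the harmonic frequencies come from that level; both reaction energies are defined alike: the difference between the reactant and the product, each at its lowest located minimum, with the left-hand side subtracted; the reaction energies compared come from the single level B3LYP-D3(BJ)/def2-SVP, for the gas phase; lower means more negative or less positive, and a lower member is named only where the two differ by more than 1.0 kcal/mol; free energy is meant at 298.15 K, with each molecule as an ideal gas at 1 atm.

The trimethylsilyl member has a reaction energy of -17.5 kcal/mol in electronic energy, the methyl member one of -16.8 kcal/mol, 0.7 kcal/mol from each other: no lower member is named.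

The trimethylsilyl member's reaction energy in free energy amounts to -15.9 kcal/mol, the methyl member's to -18.2 kcal/mol: a difference of 2.3 kcal/mol, and the methyl member lies lower.

Subtracting the trimethylsilyl member's reaction energy from the methyl member's gives the energy of a formal exchange: the methyl member's reaction forwards, the trimethylsilyl member's backwards.

The shifts from electronic energy to free energy are +1.6 kcal/mol (the trimethylsilyl member) and -1.4 kcal/mol (the methyl member); the difference was +0.7 kcal/mol and becomes -2.3 kcal/mol: a change of 3.0 kcal/mol.

For this class the count runs over 1,477 pairs, which draw on 1,515 reactions: a reaction energy shifts by 0.7 kcal/mol in the median, a difference by 0.6 kcal/mol (sizes only); eight in ten differences change by 1.2 kcal/mol at most; of 1,083 pairs with a lower member in electronic energy, that member is still the lower in free energy in 939, the other one in none, and the call is too close in 144; this pair is one of the pairs counted for the class.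

Given a further pair from this class, the difference in electronic energy is kept as the estimate in free energy, with 1.2 kcal/mol either way covering eight cases out of ten; the ranking is kept in 939 of 1,083 ranked pairs; for a single reaction energy the median shift is 0.7 kcal/mol: above a difference's 0.6 kcal/mol, yet under twice that; what is measured is the change of the kind of energy, not the error of the harmonic treatment.

The rule, applied to this pair, misses by 3.0 kcal/mol, outside the 1.2 kcal/mol allowed; no ranking can be given in electronic energy; in free energy the methyl member is the lower.

How often such an estimate holds was counted on some computed cases of the class; for further cases it may hold less often.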